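Looking at `Fc1cccc([CH2:8][OH:5])c1.COC[C:2](C)=[O:7]>>Fc1cccc([CH:8]=[O:5])c1.COC[C@H:2](C)[OH:7]`, the forecaster thought of one concerted motion carrying both hydrogens across. As drawn, from left to right, this step is an uncatalysed transfer of two hydrogens from an alcohol to a carbonyl group. To fix the names, partner A is `[OH:5][CH2:8]c1cccc(F)c1`, which bears H5, O5, C8 and H8, and partner B is `COC[C:2](C)=[O:7]`, which bears C2 and O7. The drawing alone tells which bonds are involved: H8-C8 and O5-H5 break, while H8-C2 and H5-O7 form. C8-O5 rises to a double bond, and C2-O7 drops to a single bond.

The forecaster reasoned that no metal or base was present to polarize either partner. It concluded that the pair itself would pay the whole cost of bending two hydrogens out of their bonds and reorganizing the carbon-oxygen pi bonds. The barrier should carry all of that cost. The forecaster judged that trading a ketone for a less stable aldehyde would make the step slightly uphill. It inferred that this would push the transition state toward the product side, with the forming bond to C2 a little shorter than the breaking bond to C8. It also thought that a hydrogen passing between two carbons of comparable character would stay fairly symmetric. The transition state should therefore be central.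

What has to be known before any height is whether a saddle point joins the two sides. The calculation locates one with a single imaginary frequency of 1476i cm-1. Which bonds carry that motion? O5-H5 makes up 31% of the stretching of the four forming and breaking bonds in the imaginary mode, and H5-O7 makes up 30% of the stretching of the four forming and breaking bonds in the imaginary mode. On the carbon side, H8-C2 makes up 20% of the stretching of the four forming and breaking bonds in the imaginary mode, and H8-C8 makes up 19% of the stretching of the four forming and breaking bonds in the imaginary mode.

What does reaching this point cost? Unless something else is named, an energy here is an electronic energy at ωB97X-D/def2-SVP on geometries from B3LYP-D3(BJ)/def2-SVP in the gas phase and a barrier is counted from the separated molecules. Shape and attraction enter the cost as separate terms, and the 47.3 kcal/mol of electronic energy to distort partner A, the 16.1 kcal/mol of electronic energy to distort partner B and the electronic interaction energy of -48.3 kcal/mol between them add up to the barrier of 15.1 kcal/mol in electronic energy above the separated molecules at B3LYP-D3(BJ)/def2-SVP in the gas phase. The height that settles the question is a barrier that comes to 19.2 kcal/mol above the separated molecules, in electronic energy at ωB97X-D/def2-SVP//B3LYP-D3(BJ)/def2-SVP in the gas phase. The blind forecast of 33.0 kcal/mol for the barrier in electronic energy above the separated molecules at ωB97X-D/def2-SVP//B3LYP-D3(BJ)/def2-SVP in the gas phase was 13.8 kcal/mol too high.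

The geometry needs the same scrutiny. Take H8, the hydrogen that crosses between the carbons. Against H8-C2 measuring 1.11 Å at the product end of the path stands H8-C2 measuring 1.34 Å at the transition state. The forecast of 1.38 Å for H8-C2 was 0.04 Å too long, which counts as a hit. For the bond that H8 leaves, H8-C8 measuring 1.11 Å at the reactant end of the path stands against H8-C8 measuring 1.34 Å at the transition state. The forecast of 1.42 Å for H8-C8 was 0.08 Å too long, which counts as a hit. And the other hydrogen? Between O5 and O7, the calculation has O5-H5 measuring 1.20 Å and H5-O7 measuring 1.19 Å.

Lengths alone leave the electrons unexamined. Charges are IAO charges and bond orders are Wiberg bond orders in the IAO basis, at B3LYP-D3(BJ)/def2-SVP. Does charge pass between the two molecules at all? Partner A has given up 0.19 e of charge at the transition state, and partner B has taken up 0.19 e of charge at the transition state. At the carbon giving up H8, C8 with a charge of -0.03 e at the reactant end of the path stands beside C8 with a charge of 0.13 e at the transition state. Then, at the carbon receiving H8, C2 with a charge of 0.41 e at the reactant end of the path stands beside C2 with a charge of 0.27 e at the transition state.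

How far has each bond come? On the receiving side, the bond order of H8-C2 at the transition state, 0.44, and that of H5-O7, 0.44, are about the same. On the giving side, the bond order of H8-C8 at the transition state, 0.47, and that of O5-H5, 0.43, are about the same. Over all four, the four forming and breaking bonds have made 49% of their change in bond order on average at the transition state, with a synchronicity of 0.99 at the transition state. Where, then, does the transition state stand between the two sides? The blind forecast that the transition state would be central holds: the transition state is central.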